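Start with what you can read off the two structures, `CC(=O)O[C:8]1=[CH:4]CCC1` and `[N-:9]=[N+:5]=[O:1]`. What sits on the reacting carbons? C8 carries the single-bonded oxygen of an acetate ester, and it belongs to a five-membered carbocycle. Its partner in the double bond, C4, carries one hydrogen and a methylene group of the same ring. C8 has a ring methylene group as its third neighbour, so it bears no hydrogen at all. And the other molecule? It is a chain of three atoms joined by two double bonds: N9 at one end with a formal negative charge, N5 in the centre with a formal positive charge, and O1 at the other end. Here is the step as drawn: `[N-:9]=[N+:5]=[O:1].CC(=O)O[C:8]1=[CH:4]CCC1>>CC(=O)O[C@:8]12CCC[C@H:4]1[O:1][N:5]=[N:9]2`. The step drawn here, read from left to right, is a 1,3-dipolar cycloaddition of nitrous oxide to an alkene.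

Which atoms meet? O1 joins C4, the carbon with the hydrogen, and N9 joins C8, the carbon with the ester oxygen. The new bonds are O1-C4 and N9-C8, and no bond is drawn as breaking. What becomes of the double bonds? C4-C8 drops to a single bond, and O1-N5 drops to a single bond. N9-N5 is drawn as a double bond on both sides of the arrow. What is new in the product? It has a ring of five atoms, O1, N5, N9, C8 and C4, fused to the carbocycle along C4-C8. The formal charges are gone, and C4 and C8 are drawn as stereocentres, with C8 bearing N9 and the ester oxygen and C4 bearing O1 and its hydrogen.

Both barriers are electronic energies in the gas phase, counted from the separated molecules, on geometries from B3LYP-D3(BJ)/def2-SVP. 31.2 kcal/mol at M06-2X/def2-TZVP, 28.0 kcal/mol at ωB97M-V/def2-TZVP: this step's barrier moves by -3.2 kcal/mol between the two. Over 75 steps of the class, computed alike, that change has a median of -3.1 kcal/mol; its middle eight tenths run from -3.5 kcal/mol to -2.7 kcal/mol: this step lies inside that span. A next step of this class computed alike: its barrier at M06-2X/def2-TZVP plus the class's median, give or take 0.4 kcal/mol, is what to expect at ωB97M-V/def2-TZVP: it held in eight of ten or more of these steps. For this step the sum is 28.1 kcal/mol and the barrier at ωB97M-V/def2-TZVP 28.0 kcal/mol: 0.1 kcal/mol apart, within the allowance.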